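`Fc1c(F)c(F)c(/[N:4]=[CH:7]/[C:3]2=[C:9]([CH3:2])CCC2)c(F)c1F`

You have two bonds to settle today: H2-N4 forms and H2-C2 breaks, in the reaction as drawn, `Fc1c(F)c(F)c(/[N:4]=[CH:7]/[C:3]2=[C:9]([CH3:2])CCC2)c(F)c1F>>Fc1c(F)c(F)c([NH:4]/[CH:7]=[C:3]2/CCC[C:9]2=[CH2:2])c(F)c1F`. Where does H2 sit at the start? On C2, the methyl carbon attached to C9. Where does it end? On N4, the imine nitrogen, which carries the pentafluorophenyl ring. Now read the chain between those two atoms: C2 is bound to C9, C9 to C3 by a double bond, C3 to C7, and C7 to N4 by a double bond. The carbon ring of the reactant has five atoms. In the drawn product, C2-C9 rises to a double bond and C3-C7 rises to a double bond. C9-C3 drops to a single bond and C7-N4 drops to a single bond. As drawn, from left to right, this step is a [1,5] sigmatropic shift of hydrogen from a methyl group, cis to the imine carbon and facing the lone pair of nitrogen, to the nitrogen of a 1-azadiene, giving a dienamine.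

What do you need for a number here? A geometry, to begin with. The saddle point and the minima on both sides were optimised at B3LYP-D3(BJ)/def2-SVP in the gas phase, and every other level in this case is a single point on those geometries. One convention now: the setting, unless another is named: electronic energy, B3LYP-D3(BJ)/def2-SVP, the gas phase, with a barrier measured from the reactant at its lowest located minimum. So what is open? How high is the barrier at each level? How far does the number differ from level to level? And what happens to the reaction energy?

Take the shifts to begin with. Start with B3LYP/6-31G(d), the name that opens like that of the geometry's own level. Going from B3LYP-D3(BJ)/def2-SVP to B3LYP/6-31G(d)//B3LYP-D3(BJ)/def2-SVP, in electronic energy in the gas phase, raises the barrier, counted from the reactant at its lowest located minimum, by 4.7 kcal/mol. Now the level with the same basis set and another functional. Going from B3LYP-D3(BJ)/def2-SVP to PBE0-D3(BJ)/def2-SVP//B3LYP-D3(BJ)/def2-SVP, in electronic energy in the gas phase, lowers the barrier, counted from the reactant at its lowest located minimum, by 1.7 kcal/mol. Two levels remain, each with another functional and another basis set. Going from B3LYP-D3(BJ)/def2-SVP to M06-2X/def2-TZVP//B3LYP-D3(BJ)/def2-SVP, in electronic energy in the gas phase, raises the barrier, counted from the reactant at its lowest located minimum, by 3.0 kcal/mol. Going from B3LYP-D3(BJ)/def2-SVP to ωB97X-D/6-311+G(d,p)//B3LYP-D3(BJ)/def2-SVP, in electronic energy in the gas phase, raises the barrier, counted from the reactant at its lowest located minimum, by 3.1 kcal/mol.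

And the barriers themselves, in that same order? The step from the geometry's own level carries a 26.2 kcal/mol barrier in electronic energy above the reactant at its lowest located minimum at B3LYP-D3(BJ)/def2-SVP in the gas phase. Next comes a 30.9 kcal/mol barrier in electronic energy above the reactant at its lowest located minimum at B3LYP/6-31G(d)//B3LYP-D3(BJ)/def2-SVP in the gas phase. The calculation then gives a 24.5 kcal/mol barrier in electronic energy above the reactant at its lowest located minimum at PBE0-D3(BJ)/def2-SVP//B3LYP-D3(BJ)/def2-SVP in the gas phase. After that you have a 29.2 kcal/mol barrier in electronic energy above the reactant at its lowest located minimum at M06-2X/def2-TZVP//B3LYP-D3(BJ)/def2-SVP in the gas phase. The list closes with a 29.3 kcal/mol barrier in electronic energy above the reactant at its lowest located minimum at ωB97X-D/6-311+G(d,p)//B3LYP-D3(BJ)/def2-SVP in the gas phase.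

What about the two ends of the path? Keep the same order of levels. You begin with a reaction energy that comes to 3.4 kcal/mol in electronic energy between the reactant and the product, each at its lowest located minimum at B3LYP-D3(BJ)/def2-SVP in the gas phase. Next stands a reaction energy that comes to 8.4 kcal/mol in electronic energy between the reactant and the product, each at its lowest located minimum at B3LYP/6-31G(d)//B3LYP-D3(BJ)/def2-SVP in the gas phase. Then you read a reaction energy that comes to 3.4 kcal/mol in electronic energy between the reactant and the product, each at its lowest located minimum at PBE0-D3(BJ)/def2-SVP//B3LYP-D3(BJ)/def2-SVP in the gas phase. The next entry is a reaction energy that comes to 3.6 kcal/mol in electronic energy between the reactant and the product, each at its lowest located minimum at M06-2X/def2-TZVP//B3LYP-D3(BJ)/def2-SVP in the gas phase. You finish with a reaction energy that comes to 4.9 kcal/mol in electronic energy between the reactant and the product, each at its lowest located minimum at ωB97X-D/6-311+G(d,p)//B3LYP-D3(BJ)/def2-SVP in the gas phase.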